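`c1ccc([C:3]#[N+:9][CH2-:7])cc1.COCC[C:5]#[CH:2]`

Which bonds must be made and which broken at C3-C5, C7-C2 and C5-C2 in `c1ccc([C:3]#[N+:9][CH2-:7])cc1.COCC[C:5]#[CH:2]>>COCC[C:5]1=[CH:2][CH2:7][N:9]=[C:3]1c1ccccc1`? As drawn, from left to right, this step is a 1,3-dipolar cycloaddition of a nitrile ylide to an alkyne. C3-C5 and C7-C2 are the two bonds that form, and both are new on the product side. No bond between two atoms disappears from the drawing. C5-C2 is a triple bond in the alkyne and a double bond in the product, and the carbon-nitrogen triple bond of the ylide likewise appears as a double bond there.

The first partner, `[CH2-:7][N+:9]#[C:3]c1ccccc1`, is the nitrile ylide. Its C3 carries a phenyl ring and is triple-bonded to N9. N9 bears the formal positive charge and is bonded to C7, a methylene end that bears the formal negative charge. The second partner, `[CH:2]#[C:5]CCOC`, is a terminal alkyne: C2 carries one hydrogen, and C5 carries a two-carbon chain that ends in a methoxy group.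

The product, `COCC[C:5]1=[CH:2][CH2:7][N:9]=[C:3]1c1ccccc1`, is a neutral molecule with a five-membered ring of four carbons and one nitrogen. The new bond C3-C5 joins the carbon with the phenyl ring to the carbon with the methoxy-bearing chain, and these two substituents stand on neighbouring ring atoms. The new bond C7-C2 joins the methylene carbon, which keeps two hydrogens, to the carbon with one hydrogen. N9 carries no substituent in the product and is bonded to C7 and C3.

Each reaction energy is taken between the separate, relaxed molecules of the two sides; both levels are run on one set of geometries, from B3LYP-D3(BJ)/def2-SVP; all energies are electronic energies in the gas phase. This step's reaction energy reads -82.3 kcal/mol at B3LYP/def2-SVP and -90.9 kcal/mol at B3LYP-D3(BJ)/def2-SVP; the shift is -8.6 kcal/mol. Over 296 counted steps of this class, the median shift is -7.3 kcal/mol and eight of ten fall between -9.4 kcal/mol and -5.8 kcal/mol; this step is among those counted and lies inside that span. For a further step in this class, the estimate of the reaction energy at B3LYP-D3(BJ)/def2-SVP is the value at B3LYP/def2-SVP less 7.3 kcal/mol, allowing 2.1 kcal/mol, as far as that span reaches from the median; it is the shift's spread that the margin measures: how near either level comes to the true value is another matter. Applied to this step, the rule turns -82.3 kcal/mol into -89.6 kcal/mol (less 7.3 kcal/mol); the value computed at B3LYP-D3(BJ)/def2-SVP is -90.9 kcal/mol; the difference, 1.3 kcal/mol, is inside the margin.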